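The structures of `CC[C:3]#[N+:4][S-:1].FC(F)(F)[C:9]#[CH:6]>>CC[c:3]1[n:4][s:1][cH:6][c:9]1C(F)(F)F` carry an ethyl group on C3 and a trifluoromethyl group on C9. C6, the other alkyne carbon, bears a hydrogen. S1 is a terminal atom, bound to N4 alone, and N4 bears no group of its own. The step drawn here, read from left to right, is a 1,3-dipolar cycloaddition of a nitrile sulfide to an alkyne.

In `CC[C:3]#[N+:4][S-:1]` a chain of three atoms runs from C3 through N4 to S1. C3 and N4 are joined by a triple bond, N4 carries the formal positive charge, and S1 carries the formal negative charge. The two ends of this chain are C3 and S1, and the ethyl group hangs from the carbon end. In `FC(F)(F)[C:9]#[CH:6]` C9 and C6 are joined by a triple bond, and these two carbons bear different groups, so the two ends of the alkyne can be told apart. The pairing as drawn brings C3 to C9, the carbon with the trifluoromethyl group, and S1 to C6, the carbon with the hydrogen. Two bonds form, C3-C9 and S1-C6, and no bond breaks. C3-N4 and C9-C6 remain as connections: each is drawn as a triple bond among the reactants and as a ring bond in the product. Every atom of the two molecules appears in `CC[c:3]1[n:4][s:1][cH:6][c:9]1C(F)(F)F`, a five-membered ring closed by the two new bonds, with no formal charge on N4 or S1. In that ring C3 bears the ethyl group, C9 the trifluoromethyl group and C6 its hydrogen.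

Barriers from the complex of the two partners, in electronic energy, in the gas phase, on geometries optimised at B3LYP-D3(BJ)/def2-SVP. Counted from the separated molecules this step's barrier at B3LYP-D3(BJ)/def2-SVP is 0.6 kcal/mol: the two first bind to a complex 8.5 kcal/mol below them, and it is from that complex that the climb to the saddle point starts; so the barriers here count from it. One caution: in a basis of this size each partner borrows the other's basis functions once the two are close, which lowers the complex and the transition state by a few kcal/mol against the separated molecules (basis-set superposition). +2.7 kcal/mol: by so much this step's barrier moves from B3LYP-D3(BJ)/def2-SVP, 9.1 kcal/mol, to ωB97M-V/def2-TZVP, 11.8 kcal/mol. That move has a median of +2.1 kcal/mol in its class (363 steps computed alike) and runs from +0.8 kcal/mol to +3.1 kcal/mol in eight of ten: this step lies inside that span. In eight of ten or more of these steps the class's median, added to the barrier at B3LYP-D3(BJ)/def2-SVP, gave the barrier at ωB97M-V/def2-TZVP to within 1.3 kcal/mol: on a next step of the class computed alike allow for that much. For this step too the sum came within the allowance: 11.2 kcal/mol, 0.6 kcal/mol from its barrier at ωB97M-V/def2-TZVP; with nothing added the two barriers lie 2.7 kcal/mol apart; this step is one of the 363 steps counted.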